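Question: for the hydrogen shift `C[CH:6]([C:1]#[C:8]O)[NH2:5]>>[H]/[O+]=[C-:8]/[CH:1]=[C:6](/C)[NH2:5]`, how high is the barrier at each level applied to the optimised structures, and what does each change of level do to it?

Answer. The reactant `C[CH:6]([NH2:5])[C:1]#[C:8]O` has a saturated carbon, C6, that carries four different things: a methyl group, the amino nitrogen N5, the hydrogen H6 and the alkyne carbon C1. C1 is triply bonded to C8, and C8 bears a hydroxyl group. In the product `[H]/[O+]=[C-:8]/[CH:1]=[C:6](/C)[NH2:5]` the former H6 sits on C1. C6 keeps its methyl group and N5, and C8 keeps its oxygen, which is now drawn with a positive formal charge next to a negative one on C8. Reading the two drawings side by side gives the bond changes. C6-H6 breaks and C1-H6 forms. C6-C1 rises to a double bond. The drawn triple bond between C8 and C1 is a single bond in the product, and the single bond between C8 and its oxygen is drawn there as a double bond. The hydrogen moves between two carbons that are themselves bonded, so at the saddle point C6, C1 and H6 form a three-membered ring; C8 and N5 lie outside it.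

The geometries of the saddle point and of the minima on both sides were optimised at B3LYP-D3(BJ)/def2-SVP in the gas phase; every other level is a single point on those geometries. One convention comes before any energy: unless something else is named, an energy here is an electronic energy at B3LYP-D3(BJ)/def2-SVP in the gas phase, and a barrier is counted from the minimum at the reactant end of the path.

How high is the barrier at the level of the geometries, and where does the product end lie? The calculation finds a barrier in electronic energy above the minimum at the reactant end of the path at B3LYP-D3(BJ)/def2-SVP in the gas phase that comes to 47.9 kcal/mol. Across the whole step it gives a reaction energy of -7.7 kcal/mol in electronic energy between the minima at the two ends of the path at B3LYP-D3(BJ)/def2-SVP in the gas phase.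

What is left when the dispersion term is taken out? The single points yield a barrier in electronic energy above the minimum at the reactant end of the path at B3LYP/def2-SVP//B3LYP-D3(BJ)/def2-SVP in the gas phase that comes to 48.0 kcal/mol. Beside it stands a reaction energy of -7.2 kcal/mol in electronic energy between the minima at the two ends of the path at B3LYP/def2-SVP//B3LYP-D3(BJ)/def2-SVP in the gas phase. As for the term itself, at B3LYP-D3(BJ)/def2-SVP, in electronic energy, the D3(BJ) dispersion term moves the barrier, counted from the minimum at the reactant end of the path, by 0.1 kcal/mol, which counts as about the same.

What does the third level return? Here the computed values are a barrier in electronic energy above the minimum at the reactant end of the path at M06-2X/def2-TZVP//B3LYP-D3(BJ)/def2-SVP in the gas phase that comes to 54.4 kcal/mol and a reaction energy of -1.5 kcal/mol in electronic energy between the minima at the two ends of the path at M06-2X/def2-TZVP//B3LYP-D3(BJ)/def2-SVP in the gas phase. For the barrier, going from B3LYP-D3(BJ)/def2-SVP to M06-2X/def2-TZVP//B3LYP-D3(BJ)/def2-SVP, in electronic energy in the gas phase, raises the barrier, counted from the minimum at the reactant end of the path, by 6.5 kcal/mol.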